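Notes for later, starting with the groups on the reacting atoms as drawn: `COc1ccc([C:9](=O)[O:7]/[CH:3]=[N:1]/C)cc1>>COc1ccc([C:9](=O)[N:1](C)[CH:3]=[O:7])cc1`. As drawn, from left to right, this step is a Mumm rearrangement.

The reactant is `C/[N:1]=[CH:3]/[O:7][C:9](=O)c1ccc(OC)cc1`. C9 is a carbonyl carbon. It carries a doubly bonded oxygen with no label, a benzene ring with a methoxy group on the ring carbon opposite, and a single bond to O7. O7 bridges C9 and C3. C3 bears one hydrogen, with O7 on one side and a double bond to N1 on the other. N1 carries a methyl group and has no other substituent beyond C3. The four labelled atoms therefore make an open chain, C9, O7, C3, N1, with C9 and N1 at its two ends, three bonds apart and unbonded in the reactant. The benzene ring, its methoxy group, the carbonyl oxygen on C9 and the methyl group on N1 are the same on both sides of the arrow.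

One bond forms, one breaks and two change order. N1-C9 forms. O7-C9 breaks. C3-O7 rises to a double bond, and C3-N1 drops to a single bond.

The product is `COc1ccc([C:9](=O)[N:1](C)[CH:3]=[O:7])cc1`, an imide. Its new bond joins N1 to C9, so N1 now bears three carbons: the methyl carbon, C9 and C3. C3 is now a formyl carbon, with its hydrogen and a double bond to O7.

The geometries come from B3LYP-D3(BJ)/def2-SVP; the barriers, electronic energies in the gas phase, count from the reactant at its lowest located minimum. Between M06-2X/def2-TZVP and ωB97M-V/def2-TZVP this step's barrier moves by -2.8 kcal/mol: from 27.6 kcal/mol to 24.8 kcal/mol. Among the 110 steps of its class computed alike the median move is -2.6 kcal/mol; between -2.9 kcal/mol and -2.1 kcal/mol lie eight of ten: this step lies inside that span. For a next step of this class computed alike: add the class's median to the barrier at M06-2X/def2-TZVP and allow for 0.5 kcal/mol: in eight of ten or more of these steps the sum lay that near the barrier at ωB97M-V/def2-TZVP. On this step itself 27.6 kcal/mol with the median added gives 25.0 kcal/mol, 0.2 kcal/mol from the 24.8 kcal/mol at ωB97M-V/def2-TZVP: within that allowance; with nothing added the two barriers lie 2.8 kcal/mol apart; this step is one of the 110 steps counted.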